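`N#CC/[CH:4]=[S+:5]/[O-:9].C[C:1]#[C:8]Br`

Two bonds have to be made: C4-C8 forms between the hydrogen-bearing carbon of the sulfur compound and the bromine-bearing carbon of the triple bond, and O9-C1 forms between the oxygen atom and the methyl-bearing carbon of that triple bond. In the same step, C4-S5 drops to a single bond and C8-C1 drops to a double bond.

One molecule, `N#CC/[CH:4]=[S+:5]/[O-:9]`, is a chain of carbon, sulfur and oxygen: C4 is doubly bonded to S5, and S5 carries O9. As drawn, S5 has a formal positive charge and O9 a formal negative one. C4 bears one hydrogen atom and a cyanomethyl group, a methylene unit that ends in the cyano group. Across the double bond, this group stands trans to O9. The methylene unit separates the cyano group from C4, and the triple bond of the cyano group is untouched in the reaction.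

The other molecule, `C[C:1]#[C:8]Br`, is bromopropyne. C1 and C8 are the two ends of its triple bond: C1 carries a methyl group and C8 a bromine atom.

The product, `C[C:1]1=[C:8](Br)[C@H:4](CC#N)[S:5][O:9]1`, is a five-membered ring that holds a sulfur atom and an oxygen atom side by side. Going round it, one meets C1, C8, C4, S5 and O9, and then C1 again. The methyl group stays on C1, which is now also bonded to O9, and the bromine atom stays on C8. C4 keeps its hydrogen atom and its cyanomethyl group and is drawn as a stereocentre. S5 and O9 carry no formal charge in the ring. Every atom of both starting molecules is found in this product.

As drawn, this reaction is a 1,3-dipolar cycloaddition of a sulfine (a thiocarbonyl oxide) to an alkyne; a card of that class is counted over 39 such reactions that we have computed ourselves, each with a path that joins its two ends; all of them pair a thiocarbonyl S-oxide with an internal alkyne, and vary in the group trans to the oxygen on the thiocarbonyl S-oxide's hydrogen-bearing carbon and in the group on the triple bond across from the methyl group. Energies are electronic energies at ωB97M-V/def2-TZVP//B3LYP-D3(BJ)/def2-SVP in the gas phase; a barrier counts from the separated molecules. From 17.9 kcal/mol to 24.1 kcal/mol run the middle eight tenths of the card's barriers; the median of all is 21.2 kcal/mol. Tried on its own members, each left out in turn, the median of the others misses the calculated barrier by 2.0 kcal/mol on the mean; 49% of these estimates lie within two kcal/mol. For this reaction the estimate, the median of the other members, is 21.3 kcal/mol. Calculated, the barrier is 18.8 kcal/mol. That lies inside the span of the card's middle eight tenths. At 2.5 kcal/mol too high, the estimate's miss is about as large as the card's mean error of 2.0 kcal/mol. At the saddle point, C4-C8: between 2.16 Å and 2.31 Å in eight of ten of the card's reactions, 2.28 Å by the card's estimate, 2.27 Å in the calculation; O9-C1: between 2.09 Å and 2.28 Å in eight of ten of the card's reactions, 2.20 Å by the card's estimate, 2.22 Å in the calculation. As judged by how far its bonds have changed, the saddle point is early.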